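What happens to the bonds in `C=C[C:2]#[N+:5][O-:8].COC[C:7](C(F)F)=[O:9]>>C=C[C:2]1=[N:5][O:8][C@@:7](COC)(C(F)F)[O:9]1`, and how far does the barrier of this step depend on the way it is calculated?

Two bonds have to be made, C2-O9 and O8-C7. None has to be broken outright: C2-N5 drops to a double bond, O9-C7 drops to a single bond, and N5-O8 is drawn as a single bond on both sides of the arrow.

The step drawn here, read from left to right, is a 1,3-dipolar cycloaddition of a nitrile oxide to a carbonyl group.

Start with the nitrile oxide. Its reacting chain runs C2, N5, O8: C2 is triply bonded to N5, N5 carries a formal positive charge, and O8, at the end of the chain, carries a formal negative charge. Beyond the chain, C2 bears a vinyl group, whose carbon-carbon double bond stands as drawn on both sides of the arrow.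

The partner is a ketone. Its carbonyl group is C7 double-bonded to O9, and C7 bears two different groups: a methoxymethyl group, joined through its methylene carbon, and a difluoromethyl group, a carbon with two fluorine atoms and one hydrogen.

The ends of the chain go to the two atoms of the carbonyl group: C2 takes O9, and O8 takes C7. At the saddle point the reacting atoms form a ring of five atoms.

New in the product is a five-membered ring of C2, N5, O8, C7 and O9, with no formal charges left. C7 is now a stereocentre, drawn with one configuration, and bears O8, O9 and its two original groups.

Electronic energies in the gas phase, barriers from the separated molecules; both levels on geometries from B3LYP-D3(BJ)/def2-SVP. At M06-2X/def2-TZVP this step's barrier is 10.8 kcal/mol, at ωB97M-V/def2-TZVP 7.5 kcal/mol: a move by -3.3 kcal/mol. Its class, 42 steps computed alike, has a median of -3.3 kcal/mol for that change, with eight of ten from -3.6 kcal/mol to -2.8 kcal/mol: this step lies inside that span. In eight of ten or more of these steps the class's median, added to the barrier at M06-2X/def2-TZVP, gave the barrier at ωB97M-V/def2-TZVP to within 0.5 kcal/mol: on a next step of the class computed alike allow for that much. On this step itself 10.8 kcal/mol with the median added gives 7.5 kcal/mol, 0.0 kcal/mol from the 7.5 kcal/mol at ωB97M-V/def2-TZVP: within that allowance; taken as it is, the barrier at M06-2X/def2-TZVP misses that at ωB97M-V/def2-TZVP by 3.3 kcal/mol; this step is itself among the 42 steps counted.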